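The fluoro member: `C[SiH2:9][CH2:3]/[CH:6]=[CH:7]/F>>C[SiH2:9][C@@H:7](F)[CH:6]=[CH2:3]`. The 4-fluorophenyl member: `C[SiH2:9][CH2:3]/[CH:6]=[CH:7]/c1ccc(F)cc1>>C[SiH2:9][C@H:7](c1ccc(F)cc1)[CH:6]=[CH2:3]`. One class holds both reactions shown: taken from left to right as drawn, either one is a 1,3-silyl shift of an allylsilane.

Both the fluoro member and the 4-fluorophenyl member are built on one frame: a silicon, Si9, carrying a methyl group and two hydrogens, and a three-carbon chain, C3, C6, C7. On the left-hand side of each reaction, Si9 is bonded to the methylene carbon C3, and C6 and C7 share the double bond. On the right-hand side of each, Si9 is bonded to C7, and C3 is a terminal methylene end, double-bonded to C6, so the chain is now a vinyl group on C7. Reading one side against the other, Si9-C7 forms and Si9-C3 breaks; C3-C6 rises to a double bond and C6-C7 drops to a single bond.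

The one group that is changed is on C7. In the fluoro member it is a lone fluorine atom. In the 4-fluorophenyl member it is a benzene ring joined to C7 through one ring carbon, with a fluorine on the ring carbon opposite. On both sides of both reactions this group stands directly on C7, an atom whose bonds change, and the ring fluorine of the 4-fluorophenyl member stands further off.

The same structures, optimised at B3LYP-D3(BJ)/def2-SVP, are used for both kinds of energy, and the harmonic frequencies come from that level; for both members the reaction energy is taken between the reactant and the product, each at its lowest located minimum, right-hand side less left-hand side; reaction energies are ranked with their signs, the more negative being the lower, and not ranked at 1.0 kcal/mol or less apart; the reaction energies compared come from the single level B3LYP-D3(BJ)/def2-SVP, for the gas phase; in the free energies the temperature is 298.15 K and each molecule is an ideal gas at 1 atm. The fluoro member's reaction energy in electronic energy amounts to 4.7 kcal/mol, the 4-fluorophenyl member's to 6.2 kcal/mol; the fluoro member's reaction energy is the lower of the two, by 1.5 kcal/mol. In free energy, 5.0 kcal/mol is computed as the reaction energy of the fluoro member, 6.3 kcal/mol as that of the 4-fluorophenyl member; the fluoro member's reaction energy is the lower of the two, by 1.3 kcal/mol. The 4-fluorophenyl member's reaction energy less the fluoro member's equals the energy of an exchange on paper, in which the 4-fluorophenyl member's reaction runs forwards and the fluoro member's backwards. From electronic energy to free energy, +0.3 kcal/mol is the shift of the fluoro member's reaction energy and +0.1 kcal/mol that of the 4-fluorophenyl member's; the difference reads +1.5 kcal/mol in electronic energy and +1.3 kcal/mol in free energy and so changes by 0.2 kcal/mol. For 241 pairs from 183 reactions of the class, this change of the kind of energy shifts a reaction energy by 0.4 kcal/mol and the difference within a pair by 0.4 kcal/mol, median sizes; in eight pairs out of ten the difference changes by at most 0.9 kcal/mol; a lower member is named in electronic energy in 133 pairs; in free energy that member stays lower in 111, gives way in none, and the call is too close in 22; this pair is part of that count. On a further pair from this class, estimate the difference in free energy by the one in electronic energy; eight times out of ten the two lie within 0.9 kcal/mol; in 111 of the 133 ranked pairs the lower member stays the same; for a single reaction energy the median shift, 0.4 kcal/mol, is not above the 0.4 kcal/mol by which a difference changes; agreement between the two settings is counted; the accuracy of the harmonic treatment is a separate matter. This pair: a change of 0.2 kcal/mol in the difference, within the 0.9 kcal/mol that covers eight pairs in ten; the ranking is the same both times: the fluoro member lies lower in electronic energy and in free energy.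

How often such an estimate holds was counted on some computed cases of the class; for further cases it may hold less often.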